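Question: for the rearrangement `N[C:2](=[O:4])[CH:5]1O[C:1]1=O>>N[c:2]1[o:4][c:1](=O)o[cH:5]1`, how far does the barrier differ from one level of theory to another when the structures are kept as they were optimised?

Answer: the bonds come first. C1-O4 forms and C1-C5 breaks. In the reactant `N[C:2](=[O:4])[CH:5]1O[C:1]1=O`, C1 is the carbonyl carbon of a three-membered ring made of C5, an oxygen atom and C1. C5 also carries the amide group, whose carbon is C2 and whose carbonyl oxygen is O4. When O4 takes hold of C1 and C1 lets go of C5, the carbonyl carbon ends up between two oxygen atoms, and the product `N[c:2]1[o:4][c:1](=O)o[cH:5]1` is a five-membered ring with the amino group on C2. As drawn, C2-O4 drops to a single bond and C2-C5 rises to a double bond. At the saddle point the reacting atoms C1, O4, C2 and C5 form a ring of four atoms.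

The saddle point and the minima on both sides were optimised at B3LYP-D3(BJ)/def2-SVP; the other levels are single points on those structures. Three things are open. What does the dispersion term do to the barrier? What does the change to the other level do to it? How high is the barrier at each level?

On the convention, what follows is electronic energy at B3LYP-D3(BJ)/def2-SVP in the gas phase wherever nothing else is named, with each barrier counted from the minimum at the reactant end of the path.

The shifts are taken ahead of the barriers. As for dispersion, at B3LYP-D3(BJ)/def2-SVP, in electronic energy, the D3(BJ) dispersion term moves the barrier, counted from the minimum at the reactant end of the path, by 0.1 kcal/mol, which counts as about the same. For the remaining level, going from B3LYP-D3(BJ)/def2-SVP to M06-2X/def2-TZVP//B3LYP-D3(BJ)/def2-SVP, in electronic energy in the gas phase, raises the barrier, counted from the minimum at the reactant end of the path, by 1.2 kcal/mol.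

The barriers themselves can now be set side by side: keeping the structures of the saddle point and of the minima on both sides as B3LYP-D3(BJ)/def2-SVP gave them, the barrier in electronic energy above the minimum at the reactant end of the path in the gas phase is 36.6 kcal/mol at B3LYP-D3(BJ)/def2-SVP, 36.8 kcal/mol at B3LYP/def2-SVP and 37.8 kcal/mol at M06-2X/def2-TZVP.

There remains the energy between the two minima. On the geometry's own level the step has a reaction energy of -14.1 kcal/mol in electronic energy between the minima at the two ends of the path at B3LYP-D3(BJ)/def2-SVP in the gas phase. With the dispersion term left out, the computed result is a reaction energy of -14.0 kcal/mol in electronic energy between the minima at the two ends of the path at B3LYP/def2-SVP//B3LYP-D3(BJ)/def2-SVP in the gas phase. The single points at the remaining level give a reaction energy of -15.3 kcal/mol in electronic energy between the minima at the two ends of the path at M06-2X/def2-TZVP//B3LYP-D3(BJ)/def2-SVP in the gas phase.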